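Let us begin at the reactant end of the path, where every bond still stands as drawn. You have two molecules in front of you, the alkyne `C#CC` and the sulfenic acid `CC(C)SO`, and the step as drawn is `C[C:7]#[CH:9].CC(C)[S:2][OH:5]>>CC(C)[S@@:2]([C:7](C)=[CH2:9])=[O:5]`. As drawn, from left to right, this step is a syn addition of a sulfenic acid to an alkyne over five centres, giving the vinyl sulfoxide.

What can you read off the drawing? In the alkyne, C7 carries the methyl group and C9 is the terminal carbon, with its own hydrogen. In the sulfenic acid, S2 carries the isopropyl group and is bonded to O5, and O5 holds H5. Now turn to the product. S2 is bonded to C7, and the former H5 sits on C9. So C7-S2 forms, C9-H5 forms and O5-H5 breaks. That makes two bonds that form and one that breaks, and H5 is the atom that passes from O5 to C9. Count the neighbours of S2: in the sulfenic acid it has two, the isopropyl carbon and O5, and in the product it has three, with C7 as the new one. C9 is drawn with one hydrogen in the alkyne and with two in the product, the former H5 being the added one. The triple bond of the alkyne is drawn as a double bond in the product, S2-O5 goes from a single to a double bond, and the methyl group stays on C7.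

Two things are open for you: the place of the transition state on the path, and the sequence of the bond changes. You need the terms for the numbers that are coming: the level is B3LYP-D3(BJ)/def2-SVP in the gas phase, the energies are given in electronic energy and a barrier is counted from the complex of the two partners, unless something else is named. Charges are IAO charges and bond orders are Wiberg bond orders in the IAO basis.

Now watch H5, and watch S2 and C7: at 4% of the stretch of the path in which the bonds change, the electronic energy at B3LYP-D3(BJ)/def2-SVP in the gas phase is 7.5 kcal/mol above the complex of the two partners, with C9-H5 at 1.87 Å (bond order 0.07), C7-S2 at 2.78 Å (0.07), O5-H5 at 0.99 Å (0.79).

So where does the transition state lie? The transition state is reached at 48% of the stretch of the path in which the bonds change. How far have the three bonds come at that point? At the transition state the three forming and breaking bonds stand, on average, at 39% of their change in bond order; under 40% counts as early and over 60% as late, so it is early; the per cent of the stretch measures something else, the place on the way. And how high is it? The calculation gives a barrier that comes to 16.8 kcal/mol above the complex of the two partners, in electronic energy at B3LYP-D3(BJ)/def2-SVP in the gas phase. Beside it stands a barrier that comes to 20.6 kcal/mol above the complex of the two partners, in electronic energy at ωB97M-V/def2-TZVP//B3LYP-D3(BJ)/def2-SVP in the gas phase.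

Now H5 itself. Do O5-H5 and C9-H5 change together or one after the other? Along the path O5-H5 and C9-H5 change together. And how do these two bonds stand against each other at the transition state? At the transition state, O5-H5 and C9-H5 are about equally far along. Where does each of the three bonds reach half of its change? C9-H5 reaches half of its change at 51% of the stretch of the path in which the bonds change; C7-S2 reaches half of its change at 51% of that stretch; O5-H5 reaches half of its change at 51% of that stretch.

Look again at H5, C7 and S2: at 49% of the stretch of the path in which the bonds change, the electronic energy at B3LYP-D3(BJ)/def2-SVP in the gas phase is 16.6 kcal/mol above the complex of the two partners, with C9-H5 at 1.41 Å (bond order 0.41), C7-S2 at 2.39 Å (0.40), O5-H5 at 1.20 Å (0.47).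

The path goes on beyond the point at 49% of that stretch: the energy there is still 35.0 kcal/mol above the minimum at the product end of the path. For the step, the calculation finds a reaction energy of -18.4 kcal/mol between the minima at the two ends of the path, in electronic energy at B3LYP-D3(BJ)/def2-SVP in the gas phase.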